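Student: How does this ring closure run, how far along is its transition state, and how high is the barrier?

Tutor: Let us begin with the drawing, `CCOC(=O)[C:6]#[N+:5][O-:8].C[C:9](C)=[CH2:4]>>CCOC(=O)[C:6]1=[N:5][O:8][CH2:4][C:9]1(C)C`. To fix the names, partner A is `CCOC(=O)[C:6]#[N+:5][O-:8]`, which bears N5, C6 and O8, and partner B is `[CH2:4]=[C:9](C)C`, which bears C4 and C9. On partner A, C6 carries an ethyl ester group and is joined to N5, which bears a formal positive charge; O8 sits at the other side of N5 with a formal negative charge. On partner B, C9 carries two methyl groups, while C4 is a plain methylene end. In the product `CCOC(=O)[C:6]1=[N:5][O:8][CH2:4][C:9]1(C)C` a ring has been made. C6-C9 forms and O8-C4 forms. C9-C4 drops to a single bond, and C6-N5 drops from a triple to a double bond.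

What would one say with nothing but these structures in hand? The forecaster reasoned that O8 was the nucleophilic end of the dipole and that C4 was the exposed, electron-rich end of the alkene. It therefore expected O8-C4 to form earlier and to be the shorter contact at the saddle point. The forecaster thought that C6-C9 would trail, kept back by the two methyl groups on C9 and by a weaker orbital match. On the barrier, the forecaster argued that such additions should be facile, but that organising two partners into a cyclic arrangement should add a cost.

Now to the geometry. The reacting atoms form a ring of five atoms at the saddle point, and the optimised structure has lengths of 2.24 Å for C6-C9 and 2.37 Å for O8-C4 at the transition state. For the carbon-carbon contact, the forecast of 2.45 Å for C6-C9 came out 0.21 Å too long. The forecast of 2.05 Å for O8-C4 came out 0.32 Å too short.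

How far has each bond come? A word on terms: by bond order is meant the Wiberg bond order in the IAO basis, by charge the IAO charge, at B3LYP-D3(BJ)/def2-SVP. In the calculation, C6-C9 has covered 29% of the way to its product bond order at the transition state, and O8-C4 has covered 23% of the way to its product bond order. The blind forecast that O8-C4 would be further along than C6-C9 at the transition state is one that the numbers lean against: they put C6-C9 ahead, though not by enough on every measure for a firm call. As for the place of the saddle point between the two ends, the transition state is early, and the path runs in one stage.

Which partner gives electrons? The orbital energies say that the gap from the HOMO of partner B to the LUMO of partner A at B3LYP-D3(BJ)/def2-SVP, 4.9 eV, is smaller than the gap from the HOMO of partner A to the LUMO of partner B at B3LYP-D3(BJ)/def2-SVP, 8.1 eV. The charges speak to the same question: partner B has given up 0.09 e of charge at the transition state.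

Only now the energies. The convention is this: the level is ωB97M-V/def2-TZVP//B3LYP-D3(BJ)/def2-SVP in the gas phase and the energies are given in free energy (low modes after Grimme, 1 M), unless something else is named; a barrier is counted from the complex of the two partners. The climb comes out as a barrier in free energy (low modes after Grimme, 1 M) above the complex of the two partners at ωB97M-V/def2-TZVP//B3LYP-D3(BJ)/def2-SVP in the gas phase that comes to 22.1 kcal/mol. Set against that number, the blind forecast of 16.0 kcal/mol for the barrier in free energy (low modes after Grimme, 1 M) above the complex of the two partners at ωB97M-V/def2-TZVP//B3LYP-D3(BJ)/def2-SVP in the gas phase came out 6.1 kcal/mol too low. The step ends with a reaction energy of -40.3 kcal/mol in free energy (low modes after Grimme, 1 M) between the minima at the two ends of the path at ωB97M-V/def2-TZVP//B3LYP-D3(BJ)/def2-SVP in the gas phase.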